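`C[N:1]1[C:15](=[O:5])[C@@H:3]([CH3:9])[CH2:13]1>>C[N+:1](=[C:15]([OH:5])[CH:3]=[CH2:9])[CH2-:13]` is the first reaction and `C[C@:7](N)([CH2:10]O)[CH2:11][O:8]N>>C[C@@:7](N)([O:8]N)[CH2:11][CH2:10]O` is the second reaction. Do the two barriers keep their order, and their distance from each other, when I go from electronic energy all the way to free energy?

Structures come before any number in these notes.

The first reaction starts from `C[N:1]1[C:15](=[O:5])[C@@H:3]([CH3:9])[CH2:13]1`. This is a lactam with a ring of four atoms: N1, C15, C3 and C13. N1 bears a methyl group outside the ring. C15 is the carbonyl carbon, with O5 doubly bonded to it. C3 is a stereocentre and bears the methyl group C9, and H9 is one of the hydrogens on C9. C13 is the ring methylene, joined to N1 on one side and to C3 on the other.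

Now the changes. C3-C13 breaks, and with that the ring is open. C9-H9 breaks and O5-H9 forms, which takes H9 from the methyl carbon to the carbonyl oxygen. By count, two bonds break and one bond forms. In the drawing C9-C3 rises to a double bond and C15-O5 drops to a single bond. The product is `C[N+:1](=[C:15]([OH:5])[CH:3]=[CH2:9])[CH2-:13]`. New in it are a hydroxyl group on C15, a vinyl group made of C3 and C9, a formal positive charge on N1, which is drawn doubly bonded to C15, and a formal negative charge on the methylene C13, which now hangs on N1 alone. Gone are the ring, the carbonyl group and the stereocentre at C3.

The second reaction starts from `C[C@:7](N)([CH2:10]O)[CH2:11][O:8]N`. It is an open chain, with no ring anywhere. C7 is a stereocentre with four different groups: a methyl group, an amino group, the hydroxymethyl group whose carbon is C10, and the methylene C11. C11 carries O8, and O8 carries a further amino group, giving an arm that ends in an oxygen-nitrogen bond.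

The changes here amount to a swap. C7-C10 breaks and C11-C10 forms: the carbon with the hydroxyl group moves from C7 to C11. C11-O8 breaks and C7-O8 forms: the oxygen with its amino group goes the opposite way, from C11 to C7. Two bonds break and two bonds form, and all four run among C7, C10, C11 and O8. C7 and C11 stay joined on both sides of the arrow. The product is `C[C@@:7](N)([O:8]N)[CH2:11][CH2:10]O`. C7 is still a stereocentre, and it still has its methyl and amino groups. O8 is now attached to it directly, and the other arm is a chain of two carbons, C11 then C10, ending in the hydroxyl group. There is no formal charge and no double bond on either side.

Side by side, read off the drawings. Alike: each is an isomerisation with the same atoms on both sides of the arrow, each starting molecule has one stereocentre, and each contains both nitrogen and oxygen. Unlike: one opens a ring and the other is open-chain throughout. One ends with formal charges and new double bonds, while the other keeps single bonds and neutral atoms. One erases its stereocentre and the other keeps it. One has a single nitrogen and a single oxygen, the other has two of each. One moves a hydrogen, the other trades two heavy-atom groups between neighbouring carbons.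

As the sorting criterion for this pair, one or more of the bonds that form or break in the first reaction end at a hydrogen atom, in the second reaction none does; both start from one molecule and end as one. The drawings show plenty else that differs, as noted above.

Next come the barriers.

The level is ωB97M-V/def2-TZVP on geometries from B3LYP-D3(BJ)/def2-SVP in the gas phase throughout; each barrier is counted from the minimum at the reactant end of the path. Zero-point and thermal terms come from the frequencies at B3LYP-D3(BJ)/def2-SVP, at 298.15 K.

From electronic energy to free energy, the first reaction's barrier in kcal/mol reads 87.7, 84.5 (zero-point energy added), 84.3 (enthalpy), 84.8 (free energy, harmonic, 1 atm), 84.7 (free energy, low modes after Grimme, 1 M). For the second reaction, in kcal/mol: 83.3 in electronic energy, 79.0 with zero-point energy, 79.3 as an enthalpy, 78.8 as a free energy (harmonic, 1 atm), 78.7 as a free energy (low modes after Grimme, 1 M).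

What does zero-point energy do to each barrier? In the computed frequencies, zero-point energy shifts the second reaction's barrier by -4.3 kcal/mol and the first reaction's by -3.2 kcal/mol; 1.1 kcal/mol lies between the two steps, and the lower one is the second reaction's.

What happens between enthalpy and free energy? Here going from enthalpy to free energy (harmonic, 1 atm) moves the first reaction's barrier by +0.5 kcal/mol and the second reaction's by -0.5 kcal/mol: the first reaction's step is the higher by 1.0 kcal/mol.

How do the two zero-point steps sit among other computed reactions of their own kind? Among the 2,900 computed reactions from one molecule with a hydrogen among the atoms whose bonds form or break the zero-point step has a median of -3.7 kcal/mol and its first and last tenth at -5.5 kcal/mol and -2.6 kcal/mol: the first reaction's, -3.2 kcal/mol, lies between these two tenths. The second reaction's zero-point step, -4.3 kcal/mol, lies below the first tenth of the 4,051 computed reactions from one molecule with no hydrogen among the atoms whose bonds form or break: median -1.8 kcal/mol, first and last tenth -3.3 kcal/mol and -0.8 kcal/mol.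

A note on the standard state, which changes in the final entry of each walk.

A move of the standard state from 1 atm to 1 M changes neither free-energy barrier: one species goes in and one saddle point comes out in each reaction.

Back to the opening question: the first reaction's barrier is the higher in both: by 4.4 kcal/mol in electronic energy and by 6.0 kcal/mol in free energy (low modes after Grimme, 1 M), a gap wider by 1.6 kcal/mol.

One flag for later reading: against the run of pairs of this kind, of which 81 in 100 show it, the reaction with a hydrogen among the atoms whose bonds form or break does not have the lower zero-point step.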